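The groups, read off the drawing: `N#CC[C@H:3]1[CH:1]=[CH:6][C:4]1=O>>N#CC/[CH:3]=[CH:1]/[CH:6]=[C:4]=O`. C3 carries one hydrogen and a cyanomethyl group, a methylene bearing the cyano group, and it is the stereocentre of the reactant. Next to it in the ring, C4 is the carbonyl carbon. C1 and C6 are the two alkene carbons, each with one hydrogen. C1 is bonded to C3, and C6 to C4. The reactant is a ketone with a four-membered all-carbon ring, and that ring holds one carbon-carbon double bond. The one bond that breaks is C4-C3, and the ring opens there. C1-C3 rises to a double bond, drawn (E). C6-C1 drops to a single bond. C4-C6 rises to a double bond. The product is an open chain in which C4 bears two double bonds, one to C6 and one to its oxygen. A card (a summary in numbers, counted over reactions of one class) of this reaction's class rests on 33 reactions that we have computed ourselves; each is, as drawn, an electrocyclic ring opening of a cyclobutenone to a vinylketene; without exception they start from a cyclobutenone with one group or two groups at position 4 and a substituted alkyl group at position 2, 3 or 4; for each the path counted is the one that forms the new stereogenic double bond in the (E) form. The level is ωB97M-V/def2-TZVP//B3LYP-D3(BJ)/def2-SVP in the gas phase, the energies are electronic, and a barrier counts from the minimum at the reactant end of the path. The barriers on the card centre on a median of 28.2 kcal/mol and, for eight of ten, stay between 26.1 kcal/mol and 30.9 kcal/mol. The card checks itself: one member is left out and estimated by the median of the rest, and so each in turn; the mean miss is 1.8 kcal/mol, and for 67% of the members the estimate comes within two kcal/mol. This reaction's own estimate, made without it, is 28.3 kcal/mol. The calculation on this reaction itself puts the barrier at 26.7 kcal/mol. That lies inside the span of the card's middle eight tenths. The estimate came out 1.6 kcal/mol too high, a miss about as large as the card's mean error of 1.8 kcal/mol. At the saddle point, for C4-C3 the card's middle eight tenths run from 2.08 Å to 2.17 Å, the card's estimate is 2.13 Å, the calculated length 2.09 Å.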